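Bonds to be made and broken in `CC(C)(C)[C:5]([C:2](=[OH+])[CH:7]=[CH2:4])=[CH2:9]>>CC(C)(C)[C:5]1=[C:2](O)[CH+:7][CH2:4][CH2:9]1`: C4-C9 has to form, and that is the one new bond. Nothing breaks outright. C4-C7 drops to a single bond and C5-C9 drops to a single bond, so both carbon-carbon double bonds of the reactant are gone as such.

Left side, read slowly: an open chain of five carbons, running C4, C7, C2, C5, C9, with a double bond at each end. C2, in the middle, carries the protonated carbonyl oxygen, and that oxygen bears the positive charge as drawn. C5 carries a tert-butyl group. C7 has one hydrogen, and C4 and C9 are methylene ends. That makes three double bonds: the two in the chain and the one from C2 to oxygen.

Right side: C4 and C9 are joined, so the chain has become a ring of five carbons. One double bond is left as drawn, and it is a new one, between C5 and C2. The oxygen on C2 is now a hydroxyl group, and the positive charge stands on C7, next to C2. C7-C2 is drawn single on both sides. The tert-butyl group is still on C5, and C4 and C9 are now methylene carbons of the ring.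

No hydrogen changes place: the one on oxygen stays there, C7 keeps its one, and the two methylene ends keep theirs. So the whole step is a reshuffling of bonds among five carbons and one oxygen, with the formal charge passing from oxygen to C7 as the ring closes.

Each number in a solvent rests on single points at the gas-phase geometries, in electronic energy at B3LYP-D3(BJ)/def2-SVP, and is set against the gas phase; the barrier is counted from the minimum at the reactant end of the path; up to 0.5 kcal/mol counts as about the same. In the calculation, making C4-C9 comes with a barrier of 12.7 kcal/mol in the gas phase. For acetonitrile, the conductor-like model raises the barrier by 0.3 kcal/mol; SMD lowers it by 0.8 kcal/mol: the first counts as about the same as in the gas phase. For toluene, the conductor-like model raises the barrier by 0.2 kcal/mol; SMD lowers it by 0.7 kcal/mol: the first counts as about the same as in the gas phase. In the conductor-like model the barrier comes out about the same in acetonitrile and in toluene: 0.1 kcal/mol apart. By charge is meant the IAO charge. The labelled atoms are the five ring carbons of the product as drawn, C2, C4, C5, C7 and C9, and at them C4-C9 forms, C4-C7 drops to a single bond and C5-C9 drops to a single bond. Signs aside, the labelled atoms bear about as much charge at the transition state as at the reactant end of the path. Of every 100 steps computed alike whose labelled atoms bear about as much charge, signs aside, at the transition state, acetonitrile in the conductor-like model lowers the barrier in 54, leaves it about the same in 33 and raises it in 13: this step is one of the 33 with about the same barrier; in SMD acetonitrile lowers this step's barrier.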